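Notes to self, groups on and next to the reacting atoms, as drawn: `C1COC(/[C:9](=[CH:7]\COC[CH:3]=[CH2:5])[CH:6]=[CH2:4])O1>>C1COC([C:9]2=[CH:6][CH2:4][CH2:5][C@@H:3]3COC[C@H:7]32)O1`. The step drawn here, read from left to right, is an intramolecular Diels-Alder reaction.

C9 carries the dioxolane ring, attached through the ring carbon between its two oxygens; that ring has five atoms. C9 also lies inside the diene: C7-C9 is drawn double, C9-C6 single, C6-C4 double. C4 is a plain methylene end with only hydrogens on it. C7 has one hydrogen and a methylene group, and that methylene is joined through an ether oxygen to a second methylene, which is bonded to C3. C3 has one hydrogen and is double-bonded to C5, the other methylene end.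

The product is a bicycle. Its six-membered carbon ring runs C9, C6, C4, C5, C3, C7. A five-membered ring shares C3 and C7 with it, and its other three atoms are the two methylene carbons and the ether oxygen. C9, still bearing the dioxolane ring, is now an alkene carbon.

Two bonds are new on the product side: C7-C3 forms and C4-C5 forms. No bond breaks as drawn. C7-C9 drops to a single bond, C6-C4 drops to a single bond, C3-C5 drops to a single bond, and C9-C6 rises to a double bond.

Each reaction energy is taken between the reactant and the product, each at its lowest located minimum; only the level of the energy changes: the geometries are those of B3LYP-D3(BJ)/def2-SVP; the comparison is of electronic energies in the gas phase. From B3LYP-D3(BJ)/def2-SVP to B3LYP-D3(BJ)/def2-TZVP this step's reaction energy goes from -38.1 kcal/mol to -33.3 kcal/mol, a shift of +4.8 kcal/mol. In this class, with 360 steps counted, the shift has its median at +6.1 kcal/mol; +5.0 kcal/mol to +7.9 kcal/mol holds eight of ten; this step, one of those counted, lies under that span. With a further step of this class in hand, add 6.1 kcal/mol to its reaction energy at B3LYP-D3(BJ)/def2-SVP to estimate the one at B3LYP-D3(BJ)/def2-TZVP, allowing 1.8 kcal/mol, as far as that span reaches from the median; that margin is on the change of level alone. On this step: -38.1 kcal/mol plus 6.1 kcal/mol gives -32.0 kcal/mol; the value computed at B3LYP-D3(BJ)/def2-TZVP is -33.3 kcal/mol, 1.3 kcal/mol away, inside the margin; since the margin is the span's longer side, a step beyond the end nearer the median can still lie inside it.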